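`COC(=O)C[N+:1](=[CH2:9])[O-:3].C[C:2]#[C:7]Br>>COC(=O)C[N:1]1[CH2:9][C:7](Br)=[C:2](C)[O:3]1`

`CC[N+:1](=[CH2:9])[O-:3].C[C:2]#[C:7]Br>>CC[N:1]1[CH2:9][C:7](Br)=[C:2](C)[O:3]1`

Read from left to right, both reactions drawn here are of one class: each is a 1,3-dipolar cycloaddition of a nitrone to an alkyne.

Same in both reactions: the alkyne and the nitrone core. The alkyne is a three-carbon chain with C2 and C7 joined by the triple bond; C2 carries a methyl group and C7 carries bromine. In the nitrone a methylene carbon, C9, is double-bonded to N1. N1 holds a formal plus charge and is bonded to O3, which holds a formal minus charge.

The bond changes are identical for the (methoxycarbonyl)methyl member and the ethyl member. C9-C7 forms and O3-C2 forms. No bond breaks as drawn. C9-N1 drops to a single bond and C7-C2 drops to a double bond.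

The one thing changed is the group on N1. In the ethyl member it is an ethyl group; in the (methoxycarbonyl)methyl member it is a methylene carbon carrying a methyl ester. In both it sits on N1, which takes part in neither new bond and is directly bonded to C9 and O3, the two nitrone atoms that each gain one. The group's own atoms are in no bond that forms.

Each product is a neutral five-membered ring running N1, C9, C7, C2, O3 and back to N1. The ring double bond lies between C7 and C2, with bromine on C7, methyl on C2 and the varied group on N1.

Either member's barrier starts from the separated molecules; electronic energy and the gas phase apply to every barrier here; at 1.0 kcal/mol or less a gap counts as too close to call; each structure is the one optimised at B3LYP-D3(BJ)/def2-SVP, whatever the level of its energy.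

For the (methoxycarbonyl)methyl member the barrier at B3LYP/def2-SVP is 14.1 kcal/mol, for the ethyl member it is 14.9 kcal/mol; with 0.8 kcal/mol between the two, the barriers are too close to call.

At B3LYP-D3(BJ)/def2-SVP, the (methoxycarbonyl)methyl member has a barrier of 3.8 kcal/mol and the ethyl member one of 7.2 kcal/mol; between the two lies a gap of 3.4 kcal/mol, the (methoxycarbonyl)methyl member being the lower.

The change from B3LYP/def2-SVP to B3LYP-D3(BJ)/def2-SVP moves the (methoxycarbonyl)methyl member's barrier by -10.3 kcal/mol and the ethyl member's by -7.7 kcal/mol; the ethyl member's barrier less the (methoxycarbonyl)methyl member's makes a gap of +0.8 kcal/mol before the change and of +3.4 kcal/mol after, a move of 2.6 kcal/mol.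

Over 266 counted pairs, made of 274 reactions of this class, barriers move by 7.4 kcal/mol in the median, gaps by 0.6 kcal/mol, each taken without its sign; in eight of ten pairs the gap moves by 1.1 kcal/mol at most; 181 of the pairs have a gap that is called at B3LYP/def2-SVP: at B3LYP-D3(BJ)/def2-SVP the order is kept in 157 of these, turned round in 2 and too close to call in 22; this pair is one of those counted.

As for a further pair of this class, take the gap at B3LYP/def2-SVP as the estimate of the gap at B3LYP-D3(BJ)/def2-SVP, usually to within 1.1 kcal/mol; a barrier by itself moves by 7.4 kcal/mol in the median, at least twice as far as a gap (0.6 kcal/mol); these numbers are on the change of level alone, not on how true either level is.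

Worked on this pair: a move of 2.6 kcal/mol, beyond the allowance of 1.1 kcal/mol; at B3LYP/def2-SVP the two are too close to call; at B3LYP-D3(BJ)/def2-SVP the (methoxycarbonyl)methyl member has the lower barrier.

How often such an estimate holds was counted on some computed cases of the class; for further cases it may hold less often.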